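How far along its path does the saddle point of this step lie, and where does that place stand among the steps of its class?

The groups at the reacting atoms can be read off the reaction as drawn, `[CH2:8]=[O+:3][O-:9].CC(=O)O[CH:5]=[C:1](C)C>>CC(=O)O[C@@H:5]1[CH2:8][O:3][O:9][C:1]1(C)C`. Two molecules stand on the left. One of them, `[CH2:8]=[O+:3][O-:9]`, is a chain of three heavy atoms. C8 is a methylene end with two hydrogens, joined by a double bond to O3. O3 stands in the middle of the chain and carries a formal positive charge, and O9 at the other end carries a formal negative charge. The other molecule, `CC(=O)O[CH:5]=[C:1](C)C`, is an enol acetate, and its carbon-carbon double bond joins C5 and C1. C5 bears one hydrogen and the acetoxy group, attached through its single-bonded oxygen. C1 bears two methyl groups and no hydrogen. The alkene therefore has three substituents: one oxygen group at C5 and two carbon groups at C1.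

The step drawn here, read from left to right, is a 1,3-dipolar cycloaddition of a carbonyl oxide to an alkene.

Two bonds form in this step. C8-C5 joins the methylene end to the carbon that bears the acetoxy group, and O9-C1 joins the terminal oxygen to the carbon that bears the two methyl groups. C8-O3 drops to a single bond, and C5-C1 drops to a single bond. O3 and O9 stay bonded to each other, and both formal charges are gone in the product, `CC(=O)O[C@@H:5]1[CH2:8][O:3][O:9][C:1]1(C)C`. That product holds a five-membered ring with two adjacent oxygens. Read around the ring from C8, the atoms are O3, O9, C1 and C5, and then C8 again. C5 is now a ring carbon that keeps its hydrogen and its acetoxy group, and the product is drawn with a defined configuration there. C1 keeps its two methyl groups and is bonded to O9 and C5. C8 keeps its two hydrogens and stands between C5 and O3. The acetate group and the methyl groups change none of their own bonds in the step as drawn. The transition state of this path has the exo shape.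

A bond's progress is the share made of its change in Wiberg bond order from end to end of the path; the energies, electronic, in the gas phase, at B3LYP-D3(BJ)/def2-SVP, count from the complex of the two partners. 2.5 kcal/mol is the barrier, -58.0 kcal/mol the reaction energy. The saddle point in numbers: C8-C5 2.40 Å (bond order 0.22) and O9-C1 2.44 Å (bond order 0.16). At the saddle point the two forming bonds have come 19% of their way on the mean; its class, 66 steps computed alike, has a median of 21%, with eight of ten from 17% to 27%: this step lies inside that span. Cut in two at their median reaction energy, -52.5 kcal/mol, these steps part so: the more downhill half has its saddle points at a median of 20%, the other half at 25%: in this class the bonds have come less far at the saddle points of the more downhill steps; this step is of the more downhill half. Beside two other classes computed alike, from the most downhill on, each with its median reaction energy and the median of how far the bonds have come at its saddle points: this step's own class, 66 steps: -52.5 kcal/mol, 21%; 376 steps of the kind a [2+2] cycloaddition of a ketene with a carbonyl compound to a beta-lactone: -30.4 kcal/mol, 34%; 37 steps of the kind a five-centre loss of nitrous acid from a nitroalkane: +18.9 kcal/mol, 61%. On a next step of this step's class allow for 6 points to either side of the class's median: eight of ten or more of its steps lie within that; less far the more downhill that next step is.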